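`CC(=O)[C:5](C)=[N+:3]=[N-:8].N#CC[N:2]=[CH2:1]`

An acetyl group and a methyl group sit on the diazo carbon C5, a cyanomethyl group sits on the imine nitrogen N2, and the imine carbon C1 is a methylene end with two hydrogens: `CC(=O)[C:5](C)=[N+:3]=[N-:8].N#CC[N:2]=[CH2:1]>>CC(=O)[C@@:5]1(C)[N:3]=[N:8][N:2](CC#N)[CH2:1]1`. As drawn, from left to right, this step is a 1,3-dipolar cycloaddition of a diazo compound to an imine. In `CC(=O)[C:5](C)=[N+:3]=[N-:8]`, the three atoms C5, N3 and N8 make up the diazo unit, with a formal positive charge on the inner nitrogen N3 and a formal negative charge on the terminal nitrogen N8. In `[CH2:1]=[N:2]CC#N`, C1-N2 is the double bond that takes part. Two bonds form: C5-C1 joins the diazo carbon to the methylene end, and N8-N2 joins the terminal nitrogen to the imine nitrogen. C5-N3 drops to a single bond, and C1-N2 drops to a single bond. The product `CC(=O)[C@:5]1(C)[CH2:1][N:2](CC#N)[N:8]=[N:3]1` has a five-membered ring of C5, N3, N8, N2 and C1 and carries no formal charges. In it, C5 is a stereocentre as drawn, and N2 has three single bonds, to N8, C1 and the carbon of the cyanomethyl group. A barrier is counted from the separated molecules; the level is B3LYP-D3(BJ)/def2-SVP throughout, and the kind of energy is electronic; every structure stays as optimised in the gas phase; a solvent model changes the energy alone. This step's barrier is 16.2 kcal/mol in a conductor-like polarizable continuum model of acetonitrile and 14.6 kcal/mol in the SMD (solvation model based on density) continuum model of acetonitrile; that makes a shift of -1.6 kcal/mol. Looking at all 65 counted steps of this class, the shifts centre on a median of -0.9 kcal/mol, with eight of ten inside -1.5 kcal/mol to -0.4 kcal/mol; this step belongs to those counted and lies below that span. Where a further step of this class comes in, to get the barrier in the SMD model of acetonitrile, take 0.9 kcal/mol off the one in the conductor-like model of acetonitrile, the margin being 0.6 kcal/mol, the farthest that the span runs from its median; the margin takes up the spread of the shift: how near a continuum model comes to a real solvent is another matter; with 0.6 kcal/mol of margin on 0.9 kcal/mol, eight cases of ten share the sign of the shift, while its size runs from -1.5 kcal/mol to -0.4 kcal/mol. On the present step 16.2 kcal/mol less 0.9 kcal/mol comes out at 15.3 kcal/mol, and the calculation in the SMD model of acetonitrile has 14.6 kcal/mol, a distance of 0.7 kcal/mol, outside the margin; had nothing been taken off, 1.6 kcal/mol would lie between the two.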